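Which way round does a diene with an ethyl group at one end join an alkyne that carries a cyano group, and how far apart do the two ways lie?

Let us start with what the drawings show. The diene is `CC/[CH:5]=[CH:3]/[C:4](C)=[CH2:2]`. Its end carbon C2 is a bare methylene, its inner carbon C4 carries a methyl group, its inner carbon C3 carries hydrogen, and its other end carbon C5 carries the ethyl group. The alkyne is `C[C:8]#[C:7]C#N`, where C7 bears the cyano group and C8 bears a methyl group.

Each end of the diene has to find one carbon of the triple bond, and that can happen in two ways. On path 2 the new bonds are C2-C7 and C5-C8: `CC/[CH:5]=[CH:3]/[C:4](C)=[CH2:2].C[C:8]#[C:7]C#N>>CC[C@@H:5]1[CH:3]=[C:4](C)[CH2:2][C:7](C#N)=[C:8]1C`. On path 1 the new bonds are C2-C8 and C5-C7: `CC/[CH:5]=[CH:3]/[C:4](C)=[CH2:2].C[C:8]#[C:7]C#N>>CC[C@H:5]1[CH:3]=[C:4](C)[CH2:2][C:8](C)=[C:7]1C#N`. Either way two bonds form, and the reacting atoms make a ring of six atoms at the transition state. In both products C3-C4 rises to a double bond, C7-C8 drops from a triple to a double bond, and C2-C4 and C3-C5 each drop to a single bond. The cyano-bearing carbon ends up next to the ethyl-bearing carbon on path 1 and next to C2 on path 2.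

What would one expect from these groups alone? The forecaster reasoned that the ethyl group on C5 and the methyl group on C4 would both make C2 the most nucleophilic end of the diene. It expected the cyano group to leave C8 as the most electrophilic centre of the alkyne. The forecaster judged that joining C2 to C8 would be the matched pairing. The forecaster argued that on path 2 the methyl group on C8 would have to approach the ethyl-bearing carbon C5. The forecaster expected that path 1 would have the lower barrier, and it guessed a definite size for the gap between the two.

The level is ωB97M-V/def2-TZVP//B3LYP-D3(BJ)/def2-SVP in the gas phase, the energies are given in electronic energy and a barrier is counted from the separated molecules, unless something else is named. As to the order of the two barriers, the blind forecast that path 1 would have the lower barrier holds: the barrier in electronic energy above the separated molecules at ωB97M-V/def2-TZVP//B3LYP-D3(BJ)/def2-SVP in the gas phase on path 1, 22.2 kcal/mol, is lower than that on path 2, 23.7 kcal/mol. The blind forecast of 2.0 kcal/mol for the gap by which path 1 would lie below the other, both barriers taken in electronic energy above the separated molecules at ωB97M-V/def2-TZVP//B3LYP-D3(BJ)/def2-SVP in the gas phase, came out 0.5 kcal/mol too large, which counts as a hit.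

Now let us walk along each path to its saddle point. A word on how progress is counted: the bond orders are of Wiberg's kind, in the IAO basis, at B3LYP-D3(BJ)/def2-SVP. On path 2 the optimised structure has lengths of 2.30 Å for C2-C7 and 2.31 Å for C5-C8 at the transition state of path 2. In that same structure, C2-C7 stands at 27% of its change in bond order, and C5-C8 stands at 29% of its change in bond order. Turning to path 1, the saddle point has lengths of 2.03 Å for C2-C8 and 2.68 Å for C5-C7 at the transition state of path 1. There, C2-C8 stands at 43% of its change in bond order, and C5-C7 stands at 17% of its change in bond order.

With both structures in view, we can set the paths side by side: the barrier in electronic energy above the separated molecules at ωB97M-V/def2-TZVP//B3LYP-D3(BJ)/def2-SVP in the gas phase of path 2 lies 1.5 kcal/mol above that of path 1. On these barriers, path 1 is favoured over path 2, of the paths computed.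

Where do the two transition states differ? Look at the pair of new bonds in each structure. C2-C8 is further along than C5-C7 at the transition state of path 1. By contrast, C5-C8 and C2-C7 are about equally far along at the transition state of path 2. As for the position along the path, the transition state is early in both paths.

For the two products, the reaction energy in electronic energy between the separate, relaxed molecules of the two sides at ωB97M-V/def2-TZVP//B3LYP-D3(BJ)/def2-SVP in the gas phase on path 1, -64.9 kcal/mol, and that on path 2, -64.1 kcal/mol, are about the same. One more pair of barriers completes the comparison: the barrier in electronic energy above the separated molecules at B3LYP-D3(BJ)/def2-SVP in the gas phase on path 2, 18.5 kcal/mol, is higher than that on path 1, 14.5 kcal/mol.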